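`O[c:2]1[n:7][n:9][o:5][n:8]1`

The bonds that change here all lie in one ring of five atoms: C2, N7, N9, O5 and N8, which is the whole ring of `O[c:2]1[n:7][n:9][o:5][n:8]1`. C2 carries a hydroxyl group outside the ring, and that group goes through the reaction untouched. Going round the ring, C2 is joined to N7, N7 to N9, N9 to O5, O5 to N8, and N8 closes back onto C2.

The products are `O[C:2]#[N:8]` and `[N+:9](=[N-:7])=[O:5]`. Reading them against the starting ring shows what must happen. C2-N7 breaks. N8-O5 breaks. With these two bonds cut, the ring comes apart into a two-atom fragment, C2 and N8 with the hydroxyl group still on carbon, and a three-atom fragment, N7, N9 and O5. The three ring bonds that stay, one in the small fragment and two in the other, are kept inside the products. The whole change is `O[c:2]1[n:7][n:9][o:5][n:8]1>>O[C:2]#[N:8].[N+:9](=[N-:7])=[O:5]`.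

For somebody who wants to know whether such a ring holds or falls apart, the drawing leaves several things open. How high is the climb to the top of the path? Where on the path does that top lie? And how do the two breaking bonds stand relative to each other when the molecule gets there?

Two conventions come in here. For the bonds, the bond orders are of Wiberg's kind, in the IAO basis. For the energies, energies are given in electronic energy at B3LYP-D3(BJ)/def2-SVP in the gas phase, unless something else is named, and a barrier is counted from the minimum at the reactant end of the path.

Now walk along the path from the ring toward the fragments, and keep an eye on the two bonds that must go, the one from carbon to nitrogen and the one from nitrogen to oxygen. The calculation finds that at 24% of the stretch of the path in which the bonds change the electronic energy at B3LYP-D3(BJ)/def2-SVP in the gas phase is 20.9 kcal/mol above the minimum at the reactant end of the path, with C2-N7 at 1.43 Å (bond order 1.03), N8-O5 at 1.78 Å (0.76).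

As for the general form of the route, the path has a single stage. That leaves one summit to find, and the calculation shows that the transition state comes at 62% of the stretch of the path in which the bonds change. By the calculation's own measure, judged by how far the bond changes have come, the transition state is late. What of the two cuts at that summit? There, N8-O5 is further along than C2-N7 at the transition state.

The thing to look at next is a point on the product side of the summit. Again the lengths and bond orders of the two breaking bonds tell how the ring stands, and the calculation finds that at 74% of the stretch of the path in which the bonds change the electronic energy at B3LYP-D3(BJ)/def2-SVP in the gas phase is 34.5 kcal/mol above the minimum at the reactant end of the path, with C2-N7 at 1.90 Å (bond order 0.34), N8-O5 at 2.28 Å (0.19).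

That leaves the height of the summit, the number a chemist asks for when judging how long a ring like this one lasts. Along the path followed here the calculation gives a 37.1 kcal/mol barrier in electronic energy above the minimum at the reactant end of the path at B3LYP-D3(BJ)/def2-SVP in the gas phase. With the energy taken again on the same geometries, the calculation gives a 47.1 kcal/mol barrier in electronic energy above the minimum at the reactant end of the path at ωB97M-V/def2-TZVP//B3LYP-D3(BJ)/def2-SVP in the gas phase.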